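What happens, bond by bond, when this peracid meets this fluorinated alkene, and how high is the climb?

Start with what sits on the reacting atoms. In `C[C:8](C(F)F)=[CH2:5].Clc1ccc([C:7](=[O:9])[O:1][OH:3])cc1>>C[C@@:8]1(C(F)F)[CH2:5][O:3]1.Clc1ccc([C:7]([OH:9])=[O:1])cc1`, C8 carries a methyl group and a difluoromethyl group, and it is double-bonded to C5, a methylene end. In the other partner, O3 carries H3 and is bonded to O1. O1 is bonded to C7, the carbonyl carbon, whose doubly bonded oxygen is O9. C7 stands on a benzene ring with a chlorine atom opposite it.

As drawn, from left to right, this step is an epoxidation of an alkene by a peracid (the Prilezhaev reaction).

Compare the two sides: C5-O3, C8-O3 and H3-O9 form, while O3-H3 and O3-O1 break.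

The forecaster reasoned that the proton shift and the oxygen transfer should run in one cyclic arrangement, so it expected one stage and no intermediate. The forecaster argued that the difluoromethyl group on C8 should withdraw density and slow attack by the peracid. It reasoned that the chlorine on the ring should partly compensate by making the peracid more electrophilic. It concluded that the barrier should sit a little higher than for a simple methyl-substituted alkene. The forecaster thought that the methyl and difluoromethyl groups on C8 should pull in opposite directions, so C8 should have no strong advantage. It expected the terminal C5 to be the easier target, and C5-O3 should change before C8-O3. It also expected an early transition state, with O3-O1 only partly stretched and H3 still largely on O3.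

Now follow the path from the reactant end. Unless something else is named, an energy here is an electronic energy at B3LYP-D3(BJ)/def2-SVP in the gas phase and a barrier is counted from the complex of the two partners. Charges are IAO charges and bond orders are Wiberg bond orders in the IAO basis.

Look at the distances from O3 to C5 and C8, and at H3 between O3 and O9. At 3% of the stretch of the path in which the bonds change, the electronic energy at B3LYP-D3(BJ)/def2-SVP in the gas phase is 11.2 kcal/mol above the complex of the two partners, with C5-O3 at 2.42 Å (bond order 0.06), C8-O3 at 2.40 Å (0.05), H3-O9 at 1.69 Å (0.11), O3-H3 at 1.00 Å (0.74), O3-O1 at 1.48 Å (0.91).

Where does the transition state lie? The transition state lies at 42% of the stretch of the path in which the bonds change. Read the same bonds there. At 42% of the stretch of the path in which the bonds change, the electronic energy at B3LYP-D3(BJ)/def2-SVP in the gas phase is 21.2 kcal/mol above the complex of the two partners, with C5-O3 at 2.05 Å (bond order 0.34), C8-O3 at 2.06 Å (0.29), H3-O9 at 1.57 Å (0.18), O3-H3 at 1.02 Å (0.68), O3-O1 at 1.83 Å (0.52). On the position of the saddle, the blind forecast that the transition state would be early holds: judged by how far the bond changes have come at the transition state, 29% on average (under 40% early, over 60% late), the transition state is early; the per cent of the stretch says where it lies on the way, which is another measure.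

How high is the climb? The calculation gives a barrier of 29.3 kcal/mol in electronic energy above the complex of the two partners at ωB97M-V/def2-TZVP//B3LYP-D3(BJ)/def2-SVP in the gas phase. Beside it stands a barrier of 21.2 kcal/mol in electronic energy above the complex of the two partners at B3LYP-D3(BJ)/def2-SVP in the gas phase. The blind forecast of 17.0 kcal/mol for the barrier in electronic energy above the complex of the two partners at B3LYP-D3(BJ)/def2-SVP in the gas phase lies 4.2 kcal/mol under the calculated value.

Do C5-O3 and C8-O3 change one after the other, or together? The blind forecast that C5-O3 would change before C8-O3 along the path does not hold: along the path C5-O3 and C8-O3 change together. C5-O3 has made half of its change by 53% of the stretch of the path in which the bonds change, and C8-O3 has made half of its change by 58% of that stretch.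

And how do the bonds to H3 go against O3-O1? Along the path O3-O1 changes before O3-H3, and along the path H3-O9 and O3-H3 change together.

The blind forecast that the path would run in one stage holds: the path runs in one stage.

From the point at 42% of the stretch of the path in which the bonds change, the energy has 74.7 kcal/mol yet to fall to the minimum at the product end of the path. The step has a reaction energy of -53.5 kcal/mol in electronic energy between the minima at the two ends of the path at B3LYP-D3(BJ)/def2-SVP in the gas phase.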